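The bonds to be made in `O[C:1](O)=[O:4].C[C:6](C)=[CH2:3]>>C[C:6]1(C)[O:4][C:1](O)(O)[CH2:3]1` are C3-C1 and C6-O4, while C6-C3 and C1-O4 each drop to a single bond. The class of this step gathers steps that start from two molecules, drawn from a public data set and recomputed alike, in each of which, as here, a carbon-carbon bond forms, a carbon-oxygen bond forms, a carbon-carbon double bond becomes a single bond and a carbon-oxygen double bond becomes a single bond. In the steps of one class the same bonds change and the same ones share an atom; the members have at most 10 non-hydrogen atoms.

Carbonic acid supplies C1 and O4: C1 is its carbonyl carbon, doubly bonded to O4 and carrying two hydroxyl groups, and O4 bears nothing else. Isobutene supplies C3 and C6, the two ends of its carbon-carbon double bond. C3 is the methylene end, with two hydrogens, and C6 is the other end, with two methyl groups and no hydrogen. C1 likewise carries no hydrogen, which leaves the pair on C3 as the only hydrogens on any of these four atoms. Each new bond joins one atom of the carbonyl group to one atom of the alkene, the carbon going with the methylene end and the oxygen with the end that carries the methyl groups. The product is an oxetane, a ring of four atoms in which O4 links C1 and C6 and C3 is a methylene between C1 and C6. C1 now bears four single bonds, two of them to its hydroxyl groups, and C6 bears its two methyl groups beside O4 and C3.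

Counted from the separated molecules: electronic energies, gas phase, geometries from B3LYP-D3(BJ)/def2-SVP throughout. This step's barrier is 52.6 kcal/mol at B3LYP-D3(BJ)/def2-SVP and 53.3 kcal/mol at ωB97M-V/def2-TZVP: it moves by +0.7 kcal/mol. Its class, 193 steps computed alike, has a median of +1.0 kcal/mol for that change, with eight of ten from -0.5 kcal/mol to +3.1 kcal/mol: this step lies inside that span. The class's median move, +1.0 kcal/mol, is smaller than the allowance, so it is the allowance that counts; take the barrier at B3LYP-D3(BJ)/def2-SVP of a next step computed alike and add the median of its class; the barrier at ωB97M-V/def2-TZVP should lie within 2.1 kcal/mol of that: eight of ten or more of the counted steps lay inside. With nothing added this step's barriers at B3LYP-D3(BJ)/def2-SVP and at ωB97M-V/def2-TZVP lie 0.7 kcal/mol apart; the sum with the median, 53.6 kcal/mol, is 0.3 kcal/mol off, within the allowance. The 193 steps counted include this step.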